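The groups at the reacting atoms can be read straight off the reaction as drawn: `COC(=O)[c:4]1oc(=O)[cH:2][cH:1][cH:7]1.CO[C:8]#[CH:9]>>COC(=O)[C@@:4]12OC(=O)[C@@H:2]([CH:1]=[CH:7]1)[C:8](OC)=[CH:9]2`. As drawn, from left to right, this step is a Diels-Alder reaction of a 2-pyrone with an alkyne.

The pyrone `COC(=O)[c:4]1oc(=O)[cH:2][cH:1][cH:7]1` is a six-membered ring of five carbon atoms and one oxygen atom. Within that ring, C4 carries a methyl ester group and no hydrogen, and it is bonded to the ring oxygen and to C7. C7 and C1 each carry one hydrogen atom and nothing else beyond the ring. C2 also carries one hydrogen atom, and its other ring neighbour is the lactone carbonyl carbon, which links on to the ring oxygen. The two ends of the reacting carbon stretch are thus unlike as drawn: C4 stands next to the ring oxygen and bears the ester group, whereas C2 stands next to the ring carbonyl group and bears hydrogen.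

The alkyne `CO[C:8]#[CH:9]` is terminal. C9 carries one hydrogen atom, and C8 carries a methoxy group through its oxygen atom.

Two bonds form in this step, and no bond breaks. C2-C8 is a new bond between the hydrogen-bearing end of the pyrone stretch and the methoxy-bearing alkyne carbon. C4-C9 is a new bond between the ester-bearing end and the hydrogen-bearing alkyne carbon. Written with alternating bonds, the pyrone has double bonds at C2-C1 and C7-C4, and each of these drops to a single bond. C1-C7 rises to a double bond. C8-C9, a triple bond in the alkyne, is a double bond in the product.

The product `COC(=O)[C@@:4]12OC(=O)[C@@H:2]([CH:1]=[CH:7]1)[C:8](OC)=[CH:9]2` is bicyclic, with C4 and C2 as its bridgeheads. Three bridges of two atoms each join them: the ring oxygen with the carbonyl carbon, C7 with C1, and C9 with C8. The lactone unit stays in place, the ester group stays on C4, and the methoxy group stays on C8, now on a carbon of a double bond. C4 now bears four bonds to atoms other than hydrogen, while C2 retains its hydrogen atom.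

A bond's progress is the share made of its change in Wiberg bond order from end to end of the path; the energies, electronic, in the gas phase, at B3LYP-D3(BJ)/def2-SVP, count from the complex of the two partners. This step's barrier is 28.3 kcal/mol and its reaction energy -34.0 kcal/mol. The saddle point has C2-C8 at 2.24 Å (bond order 0.30) and C4-C9 at 2.24 Å (bond order 0.31). On the mean the two forming bonds have come 31% of their way at the saddle point; the 234 steps of its class computed alike show a median of 33%, eight of ten between 31% and 35%: this step lies at the lower edge of that span, within a point of its end. Halved at the median of their reaction energies, -32.0 kcal/mol, these steps show a median of 32% at the saddle points of the more downhill half and of 34% in the other half: in this class the bonds have come less far at the saddle points of the more downhill steps; this step is of the more downhill half. Its class beside two others computed alike, in the order of their median reaction energies; each gives that median and the median of how far the bonds have come at the saddle points: a [4+2] cycloaddition of an alpha-oxoketene with an alkyne to a 4H-pyran-4-one, 286 steps: -58.4 kcal/mol, 24%; this step's class, 234 steps: -32.0 kcal/mol, 33%; a [1,7]-sigmatropic hydrogen shift, 376 steps: -0.7 kcal/mol, 50%. Eight of ten or more of the steps of this step's class keep within 2 points of its median; allow for as much on a next step of the class; less far the more downhill that next step is.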